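Begin at the reactant end of the path, before any bond has started to change. What do you have in front of you? One neutral molecule, and the whole step drawn from it is `C1COC(/[CH:4]=[CH:9]/[CH2:8][SiH3:1])O1>>C1COC([C@@H:4]([SiH3:1])[CH:9]=[CH2:8])O1`. The step drawn here, read from left to right, is a 1,3-silyl shift of an allylsilane.

Now walk along the reactant, atom by atom. Which atom carries the silicon? C8 does: it is a methylene carbon, bound to Si1 and to C9. Si1 bears three hydrogens and has C8 as its one carbon neighbour. C9 carries one hydrogen and is joined to C8 by a single bond and to C4 by a double bond, and that double bond is drawn trans. C4 also carries one hydrogen, and its remaining neighbour is a ring carbon.

What is that ring? It has five atoms: two oxygens, two methylene carbons and one carbon between the two oxygens. That carbon between the oxygens has one hydrogen of its own and is the ring's link to the chain. The ring is drawn the same on both sides of the arrow.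

Now cross to the product. Where has the silyl group gone? It stands on C4, the other end of the three-carbon chain. So Si1-C4 forms and Si1-C8 breaks, in the same step. Along the chain, C8-C9 rises to a double bond, and C9-C4 drops to a single bond.

Look at what each atom bears on the right. C8 is now a terminal methylene carbon, with two hydrogens and a double bond to C9. C9 keeps its one hydrogen. C4 has four different neighbours: Si1, a hydrogen, C9 and the ring carbon between the two oxygens, and it is drawn with a defined configuration. So the silicon leaves a carbon with two hydrogens and arrives at a carbon with one hydrogen and the ring. On both sides of the arrow the silicon stands on a carbon next to the double bond, and the atoms are the same in number and kind: reactant and product are isomers.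

Energies are electronic, at B3LYP-D3(BJ)/def2-SVP in the gas phase, counted from the minimum at the reactant end of the path; how far a bond has come means the share made of its change in Wiberg bond order between the path's two ends. The step has a barrier of 48.8 kcal/mol and a reaction energy of -0.2 kcal/mol. The saddle point in numbers: Si1-C4 2.33 Å (bond order 0.25) and Si1-C8 2.32 Å (bond order 0.27). 50%: so far, on the mean, the two forming and breaking bonds have come at the saddle point; over 45 steps of the class, computed alike, the median is 52%, and the middle eight tenths run from 50% to 54%: this step lies at the lower edge of that span, within a point of its end. Cut in two at their median reaction energy, +4.2 kcal/mol, these steps part so: the less uphill half has its saddle points at a median of 51%, the other half at 53%: in this class the bonds have come less far at the saddle points of the less uphill steps; this step is of the less uphill half. Over 116 classes computed alike the classes' saddle points lie at a median of 27% in the most downhill third of the classes, by their median reaction energies (-107.7 kcal/mol to -31.9 kcal/mol), of 40% in the middle third and of 51% in the third at the uphill end (-6.0 kcal/mol to +37.8 kcal/mol); this step's class, at +4.2 kcal/mol, stands in the last third; for related steps textbooks know this direction, the more downhill the earlier the saddle point, as the Hammond postulate. In 0 of every 100 steps of this step's class the bond that stands in Si1-C4's place is further along at the saddle point than the one in Si1-C8's, in 100 the other way round; in 0 the two are level or no call can be made; in this step Si1-C8 is the further along. In this step's class the bonds have come within 2 points of the class's median in eight of ten or more of the steps: so much to allow for on a next step of the class; less far the less uphill that next step is.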